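In `CC(C)/[CH:4]=[S+:6]/[O-:1].C[C:8](CC#N)=[CH2:2]>>CC(C)[C@@H:4]1[S:6][O:1][C@:8](C)(CC#N)[CH2:2]1`, C4 of the sulfine carries one hydrogen and an isopropyl group and is drawn double-bonded to S6, which also holds O1; the drawing places a formal positive charge on S6 and a formal negative charge on O1. On the alkene, C2 is a methylene end, while C8 bears a methyl group and a cyanomethyl group, with the cyano group one carbon away from C8. Reading across the arrow, C4-C2 forms and O1-C8 forms. C4-S6 and C2-C8 each drop to a single bond. The product is a five-membered ring of one sulfur, one oxygen and three carbons, with the isopropyl group on one ring carbon and the methyl and cyanomethyl groups on another.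

The step drawn here, read from left to right, is a 1,3-dipolar cycloaddition of a sulfine (a thiocarbonyl oxide) to an alkene. This sulfine has two forms, and this step starts from the one with the larger group on carbon across from the oxygen; its barrier and reaction energy count from that form alone.

At the transition state the reacting atoms form a ring of five atoms, and its shape is exo, with the methyl group as the reference group. What number belongs to that saddle point? And when the geometries stay as they are and only the method used for the energy changes, what becomes of that number?

Energies are given in electronic energy at ωB97M-V/def2-TZVP//B3LYP-D3(BJ)/def2-SVP in the gas phase and a barrier is counted from the separated molecules, unless something else is named. The calculation finds for this step a barrier that comes to 16.7 kcal/mol above the separated molecules, in electronic energy at ωB97M-V/def2-TZVP//B3LYP-D3(BJ)/def2-SVP in the gas phase.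

That is one of several numbers computed for one and the same structure. With the saddle point and the minima on both sides kept as optimised at B3LYP-D3(BJ)/def2-SVP, the barrier in electronic energy above the separated molecules in the gas phase comes to 5.7 kcal/mol at B3LYP-D3(BJ)/def2-SVP, 6.2 kcal/mol at B3LYP-D3(BJ)/6-31G(d), 13.6 kcal/mol at PBE0-D3(BJ)/def2-TZVP, 19.2 kcal/mol at ωB97X-D/def2-TZVP and 16.7 kcal/mol at ωB97M-V/def2-TZVP.

Each of the other values can then be set against the one from the level of the geometries. Taking them in turn, in electronic energy in the gas phase, the change from B3LYP-D3(BJ)/def2-SVP to B3LYP-D3(BJ)/6-31G(d)//B3LYP-D3(BJ)/def2-SVP moves the barrier, counted from the separated molecules, by 0.5 kcal/mol: the two values count as about the same. Next, in electronic energy in the gas phase, the change from B3LYP-D3(BJ)/def2-SVP to PBE0-D3(BJ)/def2-TZVP//B3LYP-D3(BJ)/def2-SVP raises the barrier, counted from the separated molecules, by 7.9 kcal/mol. Lastly, in electronic energy in the gas phase, the change from B3LYP-D3(BJ)/def2-SVP to ωB97X-D/def2-TZVP//B3LYP-D3(BJ)/def2-SVP raises the barrier, counted from the separated molecules, by 13.5 kcal/mol.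

Where does the path end? It ends in the five-membered ring. The step has a reaction energy of -33.6 kcal/mol between the minima at the two ends of the path, in electronic energy at ωB97M-V/def2-TZVP//B3LYP-D3(BJ)/def2-SVP in the gas phase. The same path has a reaction energy of -38.5 kcal/mol between the minima at the two ends of the path, in electronic energy at B3LYP-D3(BJ)/def2-SVP in the gas phase.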